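At the reactant end of the path stands a four-membered ring, `CO[C:9]1=[N:4][C@@H:6](Cl)[CH2:8]1`. Going around this ring, the atoms are C9, N4, C6 and C8. C9 and N4 share the double bond, and C9 also carries the methoxy group. C6 holds the chlorine atom and one hydrogen atom. C8 is a methylene group that joins C6 to C9, and N4 is the one nitrogen atom of the molecule. The reaction as drawn is `CO[C:9]1=[N:4][C@@H:6](Cl)[CH2:8]1>>CO[C:9](/[N:4]=[CH:6]/Cl)=[CH2:8]`. As drawn, from left to right, this step is a four-electron ring opening of a 1-azetine.

Read from left to right, the drawing shows one bond that breaks and three bonds that change their order. C8-C6 breaks, and the ring is lost. C8-C9 rises to a double bond. C9-N4 drops to a single bond. N4-C6 rises to a double bond. The product `[CH2:8]=[C:9](/[N:4]=[CH:6]/Cl)OC` is an open chain: the methylene end C8 is attached to C9, and C9 is joined through N4 to C6. The chlorine atom stays on C6, and the methoxy group stays on C9. In the drawn product, C6 carries one hydrogen atom and C8 carries two.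

In what follows, the level is B3LYP-D3(BJ)/def2-SVP in the gas phase and the energies are given in electronic energy, unless something else is named; a barrier is counted from the minimum at the reactant end of the path. Throughout, bond orders are Wiberg bond orders in the IAO basis.

The structures leave open how the path runs. How many stages does it have? The path has a single stage.

The bond to look at is C8-C6, the one that breaks. 25% into the stretch of the path in which the bonds change, the electronic energy at B3LYP-D3(BJ)/def2-SVP in the gas phase stands at 26.8 kcal/mol above the minimum at the reactant end of the path; C8-C6 is 1.96 Å long (bond order 0.76).

Where on this stretch does the transition state lie? The transition state lies at 42% of the stretch of the path in which the bonds change. How do the bond changes stand at that point? Judged by how far the bond changes have come, the transition state is central. How high is the transition state? The calculation gives a barrier in electronic energy above the minimum at the reactant end of the path at B3LYP-D3(BJ)/def2-SVP in the gas phase that comes to 31.7 kcal/mol. Beside it stands a barrier in electronic energy above the minimum at the reactant end of the path at ωB97M-V/def2-TZVP//B3LYP-D3(BJ)/def2-SVP in the gas phase that comes to 36.4 kcal/mol.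

Where does C8-C6 reach the midpoint of its change? C8-C6 reaches half of its change at 43% of the stretch of the path in which the bonds change.

Beyond the transition state, C8-C6 is again the bond to look at. 96% into the stretch of the path in which the bonds change, the electronic energy at B3LYP-D3(BJ)/def2-SVP in the gas phase stands at 16.1 kcal/mol above the minimum at the reactant end of the path; C8-C6 is 2.59 Å long (bond order 0.13). The point at 96% of that stretch is not the path's end: its energy stands 13.5 kcal/mol above the minimum at the product end of the path. The step carries a 2.6 kcal/mol reaction energy in electronic energy between the minima at the two ends of the path at B3LYP-D3(BJ)/def2-SVP in the gas phase.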